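At the reactant end of the path every bond is as drawn, and the drawing is all that can be trusted yet. One partner is `COC(=O)O[c:7]1nc[cH:6][n:8][n:2]1`, a ring of six atoms holding three nitrogens and three carbons. N2 and N8 are bonded to each other. C7 is bonded to N2 and carries the carbonate group through an oxygen; C6 is bonded to N8 and carries a hydrogen. The other partner is `Clc1cccc([C:4]#[CH:1])c1`, an alkyne whose C1 carries a hydrogen and whose C4 carries the chlorophenyl ring.

The step as drawn is `COC(=O)O[c:7]1nc[cH:6][n:8][n:2]1.Clc1cccc([C:4]#[CH:1])c1>>COC(=O)O[c:7]1nc[cH:6][c:4](-c2cccc(Cl)c2)[cH:1]1.[N:8]#[N:2]`. As drawn, from left to right, this step is a Diels-Alder reaction of a triazine or pyridazine with an alkyne in which dinitrogen leaves in the same kinetic step. From the saddle point the path followed at this level leads down to the aromatic ring and dinitrogen and passes the bicyclic adduct's geometry without stopping at a minimum.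

Compare the two sides atom by atom. C7-C1 forms. C6-C4 forms. C7-N2 breaks. N8-C6 breaks. N2 and N8 leave the ring as dinitrogen, and the new ring of six atoms holds C7, C1, C4 and C6 with one nitrogen among them. A drawing gives no energy and no timing for any of this; for those, only the calculation will do.

One convention before any number: what follows is electronic energy at B3LYP-D3(BJ)/def2-SVP in the gas phase, with each barrier counted from the complex of the two partners, wherever nothing else is named. Likewise, charges are IAO charges and bond orders are Wiberg bond orders in the IAO basis.

Take C7 and C1, the pair that has to join, and C6 and C4 beside them. Where on the path does the transition state lie? The transition state comes at 15% of the stretch of the path in which the bonds change. How close are those atoms there, and what do C7-N2 and N8-C6 look like? 15% into the stretch of the path in which the bonds change, the electronic energy at B3LYP-D3(BJ)/def2-SVP in the gas phase stands at 29.6 kcal/mol above the complex of the two partners; C7-C1 is 2.06 Å long (bond order 0.39), C6-C4 is 2.26 Å long (0.29), C7-N2 is 1.39 Å long (1.18), N8-C6 is 1.37 Å long (1.28). What does that saddle point cost? The climb comes out as a barrier that comes to 29.6 kcal/mol in electronic energy above the complex of the two partners at B3LYP-D3(BJ)/def2-SVP in the gas phase. Beside it stands a barrier that comes to 30.4 kcal/mol in electronic energy above the complex of the two partners at ωB97M-V/def2-TZVP//B3LYP-D3(BJ)/def2-SVP in the gas phase. How far have the bond changes come there? Judged by how far the bond changes have come at the transition state, 20% on average (under 40% early, over 60% late), the transition state is early; the per cent of the stretch says where it lies on the way, which is another measure.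

The timing is the next thing to test. Does C7-N2 keep pace with C7-C1? Along the path C7-N2 lags behind C7-C1. And does N8-C6 keep pace with C7-N2? Along the path C7-N2 and N8-C6 change together. Where does each of the first pair reach the midpoint of its change? C7-C1 has made half of its change by 23% of the stretch of the path in which the bonds change, and C7-N2 has made half of its change by 72% of that stretch.

Look again at C7-N2 and N8-C6, the two bonds that must go. What is left of them further down the path? 49% into the stretch of the path in which the bonds change, the electronic energy at B3LYP-D3(BJ)/def2-SVP in the gas phase stands at 13.3 kcal/mol below the complex of the two partners; C7-C1 is 1.52 Å long (bond order 0.99), C6-C4 is 1.52 Å long (0.98), C7-N2 is 1.58 Å long (0.83), N8-C6 is 1.57 Å long (0.86). The path goes on beyond the point at 49% of that stretch: the energy there is still 78.9 kcal/mol above the minimum at the product end of the path. The calculation gives a reaction energy of -92.2 kcal/mol in electronic energy between the minima at the two ends of the path at B3LYP-D3(BJ)/def2-SVP in the gas phase.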